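Student: What happens when these two molecules meet, and how high is the barrier?

Tutor: Begin with the bonds, and read them off `CC(=O)[C:2](C)=[N+:6]=[N-:1].C[C:5]#[C:9]Br>>CC(=O)[C@:2]1(C)[N:6]=[N:1][C:5](C)=[C:9]1Br`. C2-C9 forms and N1-C5 forms: those are the two new bonds. C2-N6 drops to a single bond. C9-C5, drawn triple on the left, drops to a double bond. N6-N1 is drawn double on both sides of the arrow. No drawn bond breaks outright, so every pair of atoms joined on the left stays joined on the right.

Now take the partners one at a time. The molecule `CC(=O)[C:2](C)=[N+:6]=[N-:1]` has a chain of three atoms, C2, N6 and N1, with a formal positive charge on N6 and a formal negative charge on N1. C2 carries a methyl group and an acetyl group and holds no hydrogen. The other partner, `C[C:5]#[C:9]Br`, is an alkyne with a methyl group on C5 and a bromine on C9. The ends of the chain are C2 and N1, and the ends of the triple bond are C9 and C5. Pair them as the labels say: C2 joins C9, the carbon with the bromine, and N1 joins C5, the carbon with the methyl group.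

The product `CC(=O)[C@:2]1(C)[N:6]=[N:1][C:5](C)=[C:9]1Br` holds a five-membered ring of C2, N6, N1, C5 and C9. Walk round it. C2 has four single bonds, to the methyl group, the acetyl group, N6 and C9, and the drawn product marks it as a stereocentre. N6 and N1 share a double bond, C5 and C9 share another, and the formal charges are gone. The bromine stays on C9 and the methyl group stays on C5.

At the saddle point the reacting atoms form a ring of five atoms, and the carbonyl of the acetyl group is s-trans to the reacting C2-N6 double bond.

No structure was relaxed in a solvent: each number there rests on single points at the gas-phase geometries and is set against the gas phase; energies are electronic, at B3LYP-D3(BJ)/def2-SVP, the barrier counted from the complex of the two partners; 0.5 kcal/mol or less counts as about the same.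

The calculation finds a barrier of 19.9 kcal/mol in the gas phase.

The conductor-like model raises the barrier by 0.6 kcal/mol in acetonitrile and raises it by 0.4 kcal/mol in toluene: the second counts as about the same as in the gas phase.

SMD lowers the barrier by 0.1 kcal/mol in acetonitrile and lowers it by 0.2 kcal/mol in toluene: both count as about the same as in the gas phase.

For acetonitrile SMD leaves the barrier 0.7 kcal/mol below the conductor-like model's, the larger of the two gaps between the models.

Charges are IAO charges.

The labelled atoms are C2, the carbon bearing the methyl and acetyl groups, the nitrogens N6 and N1, and the alkyne carbons C5 and C9, and the bonds that change at them are the new C2-C9 and N1-C5, along with C2-N6, which drops to a single bond, and C9-C5, which drops to a double bond.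

Signs aside, the labelled atoms bear 0.23 e less charge at the transition state than at the reactant end of the path.

In every 100 steps computed alike whose labelled atoms bear over 0.10 e less charge, signs aside, at the transition state, acetonitrile in the conductor-like model lowers the barrier in 31, raises it in 33 and leaves it about the same in 36: this step belongs to the 33 with the higher barrier; in SMD acetonitrile leaves this step's barrier about the same.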